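`[cH:6]1[cH:1][n:9][n:2][cH:7][n:11]1.CS/[CH:8]=[CH:5]/C>>CS[C@@H:8]1[C@H:7]2[N:2]=[N:9][C@H:1]([CH:6]=[N:11]2)[C@H:5]1C`

`[cH:6]1[cH:1][n:9][n:2][cH:7][n:11]1.C/[CH:5]=[CH:8]/[N+](=O)[O-]>>C[C@@H:5]1[C@H:1]2[CH:6]=[N:11][C@H:7]([N:2]=[N:9]2)[C@H:8]1[N+](=O)[O-]`

The two reactions shown share their class: either one, taken from left to right as drawn, is a Diels-Alder reaction of an azine with an alkene or allene.

The single change between the two structures is the group on C8: the methylthio member carries a methylthio group there, the nitro member a nitro group. The left-hand side of each reaction holds two molecules: a six-membered ring of the carbons C1, C6 and C7 and the nitrogens N2, N9 and N11, and an open-chain alkene with its double bond at C5-C8 and a methyl group on C5. The right-hand side holds one molecule, a bicycle with C1 and C7 as bridgeheads and three two-atom bridges: N9-N2, C6-N11 and C5-C8. The bond changes are common to both reactions. Two new bonds form, C1-C5 and C7-C8, and no link between two atoms is gone altogether. C5-C8 drops to a single bond, as do the ring bonds C1-N9, N2-C7, C6-C1 and C7-N11. N9-N2 and C6-N11 each rise to a double bond. On the left-hand side the changed group stands on the alkene carbon C8, next to C5. On the right-hand side it stands on C8, an atom of the new bond C7-C8, with the bridgehead C7 and C5 as neighbours.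

The reaction energies compared are electronic ones, from the single level B3LYP-D3(BJ)/def2-SVP; both reaction energies are defined alike: the difference between the separate, relaxed molecules of the two sides, with the left-hand side subtracted; the four numbers rest on the structures optimised in the gas phase; which member has the lower, that is the more negative, reaction energy is said only for differences above 1.0 kcal/mol.

In the gas phase the reaction energy of the methylthio member is -13.3 kcal/mol and that of the nitro member -12.6 kcal/mol: too close to call, the difference being 0.7 kcal/mol.

In a conductor-like polarizable continuum model of acetonitrile the methylthio member shows a reaction energy of -11.6 kcal/mol, the nitro member one of -9.8 kcal/mol: a difference of 1.8 kcal/mol, and the methylthio member lies lower.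

On paper, the nitro member's reaction forwards and the methylthio member's backwards add up to an exchange, whose energy is the nitro member's reaction energy less the methylthio member's.

Putting the conductor-like model of acetonitrile in place of the gas phase shifts the methylthio member's reaction energy by +1.7 kcal/mol and the nitro member's by +2.8 kcal/mol; the difference reads +0.7 kcal/mol in the gas phase and +1.8 kcal/mol in the conductor-like model of acetonitrile and so changes by 1.1 kcal/mol.

The count for this class covers 319 pairs built from 277 reactions: one reaction energy shifts by 1.5 kcal/mol and a pair's difference by 0.7 kcal/mol (median sizes); in eight pairs out of ten the difference changes by 1.3 kcal/mol at most; 233 pairs can be ranked in the gas phase, and in the conductor-like model of acetonitrile the ranking is unchanged in 207, reversed in none and lost, as too close, in 26; this pair was itself counted for the class.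

Looking ahead to the next pair of this class, the difference in the gas phase serves as the estimate in the conductor-like model of acetonitrile, to within 1.3 kcal/mol eight times out of ten; of the 233 ranked pairs the ranking survives in 207; a difference changes by 0.7 kcal/mol in the median, a reaction energy on its own shifts by 1.5 kcal/mol: at least twice as much; the counts compare one setting with the other and give no verdict on the continuum model.

For this pair the rule is off by 1.1 kcal/mol, a miss within the 1.3 kcal/mol that covers eight pairs in ten; the call is too close in the gas phase; in the conductor-like model of acetonitrile the lower reaction energy belongs to the methylthio member.

How often such an estimate holds was counted on some computed cases of the class; for further cases it may hold less often.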